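A: The bonds to make and break carry their labels in `CN(C)/C=N/c1c[c:2]([Cl:5])cc2nc(N3CCN(C)CC3)c(N3CCN(C)CC3)nc12.C[S-:8]>>CN(C)/C=N/c1c[c:2]([S:8]C)cc2nc(N3CCN(C)CC3)c(N3CCN(C)CC3)nc12.[Cl-:5]`: C2-S8 forms, C2-Cl5 breaks.

B: What do the structures show around C2?

A: In the substrate C2 is a ring carbon that carries Cl5, with a ring carbon bearing one hydrogen on each side. S8 carries a methyl group and the formal negative charge of the methanethiolate. In the product S8 is bonded to C2 and keeps its methyl group, and Cl5 stands alone as chloride. The change drawn is an attack of an anion at a halogen-bearing aromatic carbon.

B: Then the open questions. How high is the saddle point between the two sides? Is that one number or several, once the kind of energy changes? And from what is it counted?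

A: One convention before any number: barriers start from the isolated molecules, as gas-phase electronic energy, except where stated. A neural network potential named OrbMol v2 yielded both geometries and energies.

B: So what is the height in that convention?

A: The computation returns a barrier of 6.5 kcal/mol in electronic energy above the separate molecules. The path started from one initial conformer.

B: That is the bare electronic energy. What does free energy make of the same saddle point?

A: For that saddle point the computed value is a barrier of 16.9 kcal/mol in free energy (298 K and 1 atm, Grimme's treatment of low modes) above the separate molecules. The barrier from the separated molecules grows by 10.4 kcal/mol when free energy is used instead of electronic energy.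

B: What does the treatment of low modes after Grimme do to the vibrations?

A: Each vibration's entropy lies between that of a harmonic oscillator and that of a free rotor, the softer the vibration the closer to the rotor, while zero-point energy and enthalpy stay harmonic.

B: And if the count begins with the two partners held as one pair?

A: Then the same saddle point has a barrier of 8.1 kcal/mol in electronic energy above the partners' complex. Counting from the partners' complex instead of the isolated molecules puts 1.6 kcal/mol on the electronic barrier. Beside it stands a barrier of 7.8 kcal/mol in free energy above the partners' complex.

B: Where does the step lead?

A: The step has a reaction energy of -49.8 kcal/mol in electronic energy between the minima at either end, with the products together as one complex (a count from the complex of the reactants, not from the separated molecules). The potential mimics ωB97M-V/def2-TZVPD. A shift fitted to DFT on similar steps lowered the energy of the saddle point by three tenths of a kcal/mol.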